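A: Here is the step: `C1CCCN1C(CCSc1oc2c(ccc[c:4]2[Cl:1])n1)=O.C[S-:9]>>C(CC(N1CCCC1)=O)Sc1oc2c(n1)ccc[c:4]2[S:9]C.[Cl-:1]`. The forecaster thought at once that activation at C4 would be weak.

B: What class of step is this?

A: The drawing shows an attack by an anion at a halogen-bearing aromatic carbon.

B: Where would the negative charge go on attack?

A: The forecaster reasoned that it would fall on the positions ortho and para to C4.

B: Could that charge reach the ring nitrogen?

A: The forecaster argued that it could not, since the fusion carbon bearing nitrogen would be meta to C4. It expected no help from any nitro-type acceptor.

B: Would an addition intermediate survive under those conditions?

A: The forecaster pictured a single concerted displacement with no stable addition intermediate.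

B: What would the gas phase do to the barrier?

A: The forecaster reasoned that the small thiolate would bind to polarised hydrogens near the amide side chain or the ring. That binding should raise the barrier. It concluded that a soft, moderately basic thiolate would meet an unactivated aryl chloride with difficulty.

B: And the two changing bonds?

A: The forecaster reasoned that chloride would leave well in the gas phase, so the transition state should be fairly central. C4-Cl1 should be clearly stretched there. C4-S9 should be noticeably longer than in the product.

B: Now the calculation. What stands behind its numbers?

A: Energies are gas-phase electronic energy, measured from the two partners' complex. The energies and geometries were taken from a neural network potential named OrbMol v2.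

B: What is the energy balance of the step?

A: The computation finds a -38.3 kcal/mol reaction energy from start to end of the path, where the products remain together as one complex.

B: How high is the climb?

A: This step has a barrier of 9.7 kcal/mol. The blind forecast of 25.0 kcal/mol for the barrier ended up 15.3 kcal/mol too high. The barrier starts from one arrangement and conformer of the partners, and a lower one is not ruled out.

B: What does the saddle point look like in its electrons?

A: First the definitions: the charges and the Wiberg bond orders come from GFN2-xTB. The optimised structure shows C4-S9 with a bond order of 0.36 in the transition structure. Beside it stands C4-Cl1 with a bond order of 0.90. The methanethiolate has given up electron density at the saddle point, and the substrate has taken up electron density at the saddle point.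

B: Give me the forming bond in ångström.

A: The product has C4-S9 of length 1.77 Å at the product end of the path. The saddle point shows a C4-S9 separation of 2.41 Å in the transition structure. The guess of 2.25 Å for C4-S9 proved 0.16 Å too short.

B: And the bond to chlorine?

A: The reactant has C4-Cl1 of length 1.73 Å at the reactant end. The saddle point shows C4-Cl1 measuring 1.79 Å at the saddle point. The forecast of 2.12 Å for C4-Cl1 was 0.33 Å too long. The potential imitates ωB97M-V/def2-TZVPD. To match DFT on similar steps, the energy of the saddle point was lowered by three tenths of a kcal/mol.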